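What number should I quote as the barrier of this step?

Let us begin with what the drawing itself tells us: `Cn1cc[n:2]c1.C1CC[CH:1]([Cl:6])C1>>Cn1cc[n+:2]([CH:1]2CCCC2)c1.[Cl-:6]`. N2 is the ring nitrogen with no substituent, and the methyl group sits on the other ring nitrogen. One ring carbon lies between those two nitrogens. The azole ring has five atoms, and so does the all-carbon ring of the chloride partner. C1 carries one hydrogen and Cl6, and its two other neighbours are ring carbons. On the right-hand side N2 bears a formal positive charge and Cl6 stands alone as chloride. Two bonds are involved: N2-C1 forms and C1-Cl6 breaks. As drawn, from left to right, this step is a Menshutkin-type alkylation of an azine or azole at nitrogen by an alkyl halide.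

Before any calculation, what might one guess from these structures? The forecaster reasoned that the neutral nitrogen would be a reasonably good nucleophile because the ring could spread the new positive charge over both nitrogens. It thought chloride a moderate leaving group. It reasoned that a secondary carbon in a five-membered ring would raise the barrier compared with a primary or methyl centre. It expected the polar surroundings to stabilise the separating charges on the way up and to leave the neutral reactants alone.

For the overall energy, the forecaster reasoned that turning two neutral molecules into separated ions would cost energy in isolation. It expected the polar surroundings to solvate both ions strongly, the small chloride especially. It thought the new carbon-nitrogen bond stronger than the broken carbon-chlorine bond. It concluded that the step should run downhill, and that a secondary substrate would be a bit less favourable than a primary one.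

Now to the calculation. Several numbers, all of them correct, can describe one saddle point, so we will take them one at a time. Unless something else is named, an energy here is an electronic energy at ωB97M-V/def2-TZVP on geometries from B3LYP-D3(BJ)/ma-def2-SVP (with p functions on hydrogen) in a conductor-like polarizable continuum model of acetonitrile and a barrier is counted from the separated molecules; the geometries were optimised in that medium too. On that footing the calculation places the saddle point at a barrier of 20.3 kcal/mol in electronic energy above the separated molecules at ωB97M-V/def2-TZVP//B3LYP-D3(BJ)/ma-def2-SVP (with p functions on hydrogen) in a conductor-like polarizable continuum model of acetonitrile. The blind forecast of 28.0 kcal/mol for the barrier in electronic energy above the separated molecules at ωB97M-V/def2-TZVP//B3LYP-D3(BJ)/ma-def2-SVP (with p functions on hydrogen) in a conductor-like polarizable continuum model of acetonitrile turned out 7.7 kcal/mol too high.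

Next, the kind of energy. Zero-point energy comes first, and the barrier, counted from the separated molecules, moves by 0.4 kcal/mol when electronic energy with zero-point energy takes the place of electronic energy at B3LYP-D3(BJ)/ma-def2-SVP (with p functions on hydrogen) in a conductor-like polarizable continuum model of acetonitrile: the two values count as about the same. Enthalpy is the next stop, and the barrier, counted from the separated molecules, moves by 0.0 kcal/mol when enthalpy takes the place of electronic energy at B3LYP-D3(BJ)/ma-def2-SVP (with p functions on hydrogen) in a conductor-like polarizable continuum model of acetonitrile: the two values count as about the same.

The free energy of activation is the difference in Gibbs energy between the saddle point and the starting state, and it is the quantity that enters a rate.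

The harmonic treatment yields a barrier of 30.2 kcal/mol in free energy (harmonic, 1 atm) above the separated molecules at ωB97M-V/def2-TZVP//B3LYP-D3(BJ)/ma-def2-SVP (with p functions on hydrogen) in a conductor-like polarizable continuum model of acetonitrile. Handling the low modes after Grimme yields a barrier of 31.9 kcal/mol in free energy (low modes after Grimme, 1 atm) above the separated molecules at ωB97M-V/def2-TZVP//B3LYP-D3(BJ)/ma-def2-SVP (with p functions on hydrogen) in a conductor-like polarizable continuum model of acetonitrile. The standard state is the last choice, and the harmonic treatment there comes to a barrier of 28.3 kcal/mol in free energy (harmonic, 1 M) above the separated molecules at ωB97M-V/def2-TZVP//B3LYP-D3(BJ)/ma-def2-SVP (with p functions on hydrogen) in a conductor-like polarizable continuum model of acetonitrile. With the low modes after Grimme, that standard state brings a barrier of 30.0 kcal/mol in free energy (low modes after Grimme, 1 M) above the separated molecules at ωB97M-V/def2-TZVP//B3LYP-D3(BJ)/ma-def2-SVP (with p functions on hydrogen) in a conductor-like polarizable continuum model of acetonitrile.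

From where do we count? The two partners can also sit together as a complex, and that minimum is a starting point of its own. Counted from there, the calculation reports a barrier of 24.1 kcal/mol in electronic energy above the complex of the two partners at ωB97M-V/def2-TZVP//B3LYP-D3(BJ)/ma-def2-SVP (with p functions on hydrogen) in a conductor-like polarizable continuum model of acetonitrile. The same zero carries a barrier of 24.3 kcal/mol in free energy (harmonic, 1 M) above the complex of the two partners at ωB97M-V/def2-TZVP//B3LYP-D3(BJ)/ma-def2-SVP (with p functions on hydrogen) in a conductor-like polarizable continuum model of acetonitrile.

Where does the step lead? The path ends with a reaction energy that comes to -18.0 kcal/mol in electronic energy between the minima at the two ends of the path at ωB97M-V/def2-TZVP//B3LYP-D3(BJ)/ma-def2-SVP (with p functions on hydrogen) in a conductor-like polarizable continuum model of acetonitrile. The same path has a reaction energy that comes to -25.5 kcal/mol in electronic energy between the minima at the two ends of the path at B3LYP-D3(BJ)/ma-def2-SVP (with p functions on hydrogen) in a conductor-like polarizable continuum model of acetonitrile. The separate molecules show a reaction energy that comes to -15.3 kcal/mol in electronic energy between the separate, relaxed molecules of the two sides at ωB97M-V/def2-TZVP//B3LYP-D3(BJ)/ma-def2-SVP (with p functions on hydrogen) in a conductor-like polarizable continuum model of acetonitrile. The blind forecast of -4.0 kcal/mol for the reaction energy in electronic energy between the separate, relaxed molecules of the two sides at ωB97M-V/def2-TZVP//B3LYP-D3(BJ)/ma-def2-SVP (with p functions on hydrogen) in a conductor-like polarizable continuum model of acetonitrile turned out 11.3 kcal/mol too high.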